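`[CH2:9]=[N+:8]=[N-:2].CCOC(=O)[C:7]1=[CH:5]CCCC1`

Question: how high is the barrier of the step below, and how far does that number differ from one level of theory to another?

The ring of atoms in which the bonds change has five members at the saddle point, C9, N8, N2, C7 and C5, in the step `[CH2:9]=[N+:8]=[N-:2].CCOC(=O)[C:7]1=[CH:5]CCCC1>>CCOC(=O)[C@:7]12CCCC[C@H:5]1[CH2:9][N:8]=[N:2]2`. As drawn, from left to right, this step is a 1,3-dipolar cycloaddition of a diazo compound to an alkene.

The diazo compound `[CH2:9]=[N+:8]=[N-:2]` brings its carbon C9 and its end nitrogen N2 to the ring double bond C5-C7 of `CCOC(=O)[C:7]1=[CH:5]CCCC1`. C7 carries the ester group, and C5 carries one hydrogen. Two bonds form, C9-C5 and N2-C7, and the product is `CCOC(=O)[C@:7]12CCCC[C@H:5]1[CH2:9][N:8]=[N:2]2`. C5-C7 drops to a single bond, and C9-N8 drops to a single bond as well.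

The saddle point and the minima on both sides were optimised at B3LYP-D3(BJ)/def2-SVP, and every other level here is a single point on those geometries. What barrier does the geometry's own level give? What do the single points give, and by how much does each differ from that value?

Unless the sentence names something else, read every energy as electronic energy at B3LYP-D3(BJ)/def2-SVP in the gas phase and every barrier as measured from the separated molecules. The geometry's own level gives a 9.9 kcal/mol barrier at B3LYP-D3(BJ)/def2-SVP in the gas phase, in electronic energy, above the separated molecules. A different basis set on the same functional brings an 8.4 kcal/mol barrier at B3LYP-D3(BJ)/6-31G(d)//B3LYP-D3(BJ)/def2-SVP in the gas phase, in electronic energy, above the separated molecules. Keeping the original basis set and taking another functional, the calculation has a 9.1 kcal/mol barrier at PBE0-D3(BJ)/def2-SVP//B3LYP-D3(BJ)/def2-SVP in the gas phase, in electronic energy, above the separated molecules. A single point that changes both functional and basis set brings an 11.4 kcal/mol barrier at M06-2X/6-31G(d)//B3LYP-D3(BJ)/def2-SVP in the gas phase, in electronic energy, above the separated molecules. The remaining pair of single points shares one functional, and its first member brings a 13.0 kcal/mol barrier at ωB97X-D/def2-SVP//B3LYP-D3(BJ)/def2-SVP in the gas phase, in electronic energy, above the separated molecules. The second member of that pair brings a 13.6 kcal/mol barrier at ωB97X-D/6-311+G(d,p)//B3LYP-D3(BJ)/def2-SVP in the gas phase, in electronic energy, above the separated molecules.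

Now the whole step, from the separate reactants to the separate product. The geometry's own level gives a reaction energy of -28.3 kcal/mol at B3LYP-D3(BJ)/def2-SVP in the gas phase, in electronic energy, between the separate, relaxed molecules of the two sides. The different basis set on the same functional brings a reaction energy of -31.9 kcal/mol at B3LYP-D3(BJ)/6-31G(d)//B3LYP-D3(BJ)/def2-SVP in the gas phase, in electronic energy, between the separate, relaxed molecules of the two sides. The second functional has a reaction energy of -36.2 kcal/mol at PBE0-D3(BJ)/def2-SVP//B3LYP-D3(BJ)/def2-SVP in the gas phase, in electronic energy, between the separate, relaxed molecules of the two sides. The single point that changes both brings a reaction energy of -37.2 kcal/mol at M06-2X/6-31G(d)//B3LYP-D3(BJ)/def2-SVP in the gas phase, in electronic energy, between the separate, relaxed molecules of the two sides. The remaining pair begins with a reaction energy of -35.7 kcal/mol at ωB97X-D/def2-SVP//B3LYP-D3(BJ)/def2-SVP in the gas phase, in electronic energy, between the separate, relaxed molecules of the two sides. Its second member comes to a reaction energy of -34.4 kcal/mol at ωB97X-D/6-311+G(d,p)//B3LYP-D3(BJ)/def2-SVP in the gas phase, in electronic energy, between the separate, relaxed molecules of the two sides.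

What remains is the distance of each barrier from the geometry's own value, in the same order. For the different basis set, set against B3LYP-D3(BJ)/def2-SVP, B3LYP-D3(BJ)/6-31G(d)//B3LYP-D3(BJ)/def2-SVP lowers the barrier, counted from the separated molecules, by 1.5 kcal/mol; both barriers are in electronic energy in the gas phase. For the second functional, set against B3LYP-D3(BJ)/def2-SVP, PBE0-D3(BJ)/def2-SVP//B3LYP-D3(BJ)/def2-SVP moves the barrier, counted from the separated molecules, by 0.8 kcal/mol: the two values count as about the same; both barriers are in electronic energy in the gas phase. For the single point that changes both, set against B3LYP-D3(BJ)/def2-SVP, M06-2X/6-31G(d)//B3LYP-D3(BJ)/def2-SVP raises the barrier, counted from the separated molecules, by 1.5 kcal/mol; both barriers are in electronic energy in the gas phase. For the first member of the remaining pair, set against B3LYP-D3(BJ)/def2-SVP, ωB97X-D/def2-SVP//B3LYP-D3(BJ)/def2-SVP raises the barrier, counted from the separated molecules, by 3.1 kcal/mol; both barriers are in electronic energy in the gas phase. For its second member, set against B3LYP-D3(BJ)/def2-SVP, ωB97X-D/6-311+G(d,p)//B3LYP-D3(BJ)/def2-SVP raises the barrier, counted from the separated molecules, by 3.7 kcal/mol; both barriers are in electronic energy in the gas phase.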